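How do I think my way through this step, `COC(=O)C[C:7]#[N+:1][S-:5].FC(F)(F)[N:2]=[CH2:8]>>COC(=O)C[C:7]1=[N:1][S:5][CH2:8][N:2]1C(F)(F)F`?

Begin with what sits on the reacting atoms. Partner A is `COC(=O)C[C:7]#[N+:1][S-:5]`, which bears N1, S5 and C7, and partner B is `[CH2:8]=[N:2]C(F)(F)F`, which bears N2 and C8. In partner A, C7 is triple-bonded to N1 and carries a methylene group, and that methylene group leads on to the ester group. S5 is bonded to N1 alone. In partner B, N2 carries the trifluoromethyl group and is double-bonded to C8, a methylene end with two hydrogens.

The step drawn here, read from left to right, is a 1,3-dipolar cycloaddition of a nitrile sulfide to an imine.

Now compare the two sides of the arrow. Two bonds form, C7-N2 and S5-C8. N2-C8 drops to a single bond, and C7-N1 is drawn triple on the left and double on the right. The drawn product holds a five-membered ring, with the ester group outside it, one methylene group away from the ring carbon. That leaves several questions. Do the new bonds arrive in one stage or through an intermediate? How long are they at the saddle point? Which partner gives electrons? How high is the barrier, and where does the step end?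

Take the shape of the path to begin with: the path runs in one stage. The saddle point shows 2.17 Å for C7-N2 and 2.51 Å for S5-C8 at the transition state. For comparison, the finished ring has a C7-N2 distance of 1.42 Å at the product end of the path and an S5-C8 distance of 1.85 Å.

How far has each bond come? Here, by bond order is meant the Wiberg bond order in the IAO basis, by charge the IAO charge, at B3LYP-D3(BJ)/def2-SVP. C7-N2 stands at 25% of its change in bond order at the transition state, and S5-C8 stands at 36% of its change in bond order. The old multiple bonds show a C7-N1 bond order of 2.25 and an N2-C8 bond order of 1.56. On average the two forming bonds stand at 30% of their change in bond order, and the transition state is early.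

Next, the direction of electron flow. Look at the frontier orbitals of the two molecules: the gap from the HOMO of partner A to the LUMO of partner B at B3LYP-D3(BJ)/def2-SVP, 4.2 eV, is smaller than the gap from the HOMO of partner B to the LUMO of partner A at B3LYP-D3(BJ)/def2-SVP, 7.8 eV. The charges answer the same question directly: partner A has given up 0.16 e of charge at the transition state, and partner B has taken up 0.16 e of charge at the transition state.

Now for the climb itself. Unless something else is named, an energy here is an electronic energy at ωB97M-V/def2-TZVP on geometries from B3LYP-D3(BJ)/def2-SVP in the gas phase and a barrier is counted from the complex of the two partners. The calculation puts the saddle point at an 8.0 kcal/mol barrier in electronic energy above the complex of the two partners at ωB97M-V/def2-TZVP//B3LYP-D3(BJ)/def2-SVP in the gas phase.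

And the end of the step? The ring closes with a reaction energy of -40.6 kcal/mol in electronic energy between the minima at the two ends of the path at ωB97M-V/def2-TZVP//B3LYP-D3(BJ)/def2-SVP in the gas phase.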